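`O=[S@@:5]1[CH2:7][C:1](c2ccco2)=[CH:9][CH2:4][O:6]1`

C7-S5 and C4-O6 are the bonds at stake in this reaction: `O=[S@@:5]1[CH2:7][C:1](c2ccco2)=[CH:9][CH2:4][O:6]1>>O=[S:5]=[O:6].c1coc([C:1](=[CH2:7])[CH:9]=[CH2:4])c1`

As drawn, from left to right, this step is a retro-hetero-Diels-Alder loss of sulfur dioxide from a sultine to a diene.

What is the starting molecule? The reactant `O=[S@@:5]1[CH2:7][C:1](c2ccco2)=[CH:9][CH2:4][O:6]1` is a six-membered ring of S5, C7, C1, C9, C4 and O6, in that order round the ring. S5 is a stereocentre as drawn: it is bonded to C7 and O6 in the ring and carries a further oxygen by a double bond outside it. C7 and C4 are methylene carbons. C1-C9 is the double bond of the ring, C9 bears one hydrogen, and C1 bears a furan ring, joined through the carbon next to the furan oxygen.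

Which bonds change? C7-S5 breaks and C4-O6 breaks, which opens the ring at two places. C7-C1 rises to a double bond, C9-C4 rises to a double bond, C1-C9 drops to a single bond, and O6-S5 rises to a double bond.

What comes out? Sulfur dioxide `O=[S:5]=[O:6]`, with S5 now bonded to oxygen alone, and the diene `[CH2:4]=[CH:9][C:1](=[CH2:7])c1ccco1`, whose ends C7 and C4 are methylene carbons and whose inner carbon C1 bears the furan ring.

One level throughout, B3LYP-D3(BJ)/def2-SVP, gas phase, geometries and harmonic frequencies included; in this class one molecule passes through the saddle point; each barrier is taken from the reactant at its lowest located minimum. The transition state computed for this step is the exo one; the endo one lies lower in energy. Vibrations keep half a quantum each even at absolute zero: the zero-point energy; its change on the way to the saddle point goes into the barrier. The electronic barrier of this step, 20.8 kcal/mol, becomes 19.1 kcal/mol with zero-point energy: the correction amounts to -1.7 kcal/mol. Among 324 steps of this class the correction runs from -1.9 kcal/mol to -1.5 kcal/mol in four cases of five, with -1.7 kcal/mol as its median; the step told here lies inside that range. A margin of 0.2 kcal/mol around the electronic barrier less 1.7 kcal/mol took in at least four in five of these steps: keep it for a further step. Checked on this step itself: 19.1 kcal/mol from the rule, 19.1 kcal/mol from the calculation, a distance of 0.0 kcal/mol, inside the margin.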